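`C=[N:9][N:5](C)C.N[CH:2]=[O:6]`

Reading the drawing, left of the arrow: N9 carries a methylene end through a double bond and is joined to N5, and N5 carries two methyl groups. In the other molecule, C2 carries an amino group and a hydrogen and is double-bonded to O6. The reaction as drawn: `C=[N:9][N:5](C)C.N[CH:2]=[O:6]>>C=[N:9][O:6][CH:2](N)[N:5](C)C`.

Going through the two sides atom by atom: the methyl groups stay on N5, the amino group stays on C2, and the methylene end stays on N9. N5 leaves N9 and ends up on C2, and O6 ends up on N9. So two bonds form, N5-C2 and N9-O6, and N5-N9 breaks. C2-O6 drops to a single bond. The product is a chain running from the methylene end through N9 and O6 to C2, with N5 and the amino group both on C2. At the saddle point the reacting atoms N5, N9, O6 and C2 form a ring of four atoms.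

Note to self on where the structures come from: the saddle point and the minima on both sides were optimised at B3LYP-D3(BJ)/def2-SVP in gas phase. Every other level is a single-point energy on those structures.

Two things are open. How high does this saddle point lie? And how far does that number differ from level to level?

For everything below, barriers are counted from the separated molecules; unless something else is named they are given in electronic energy, in the gas phase, at B3LYP-D3(BJ)/def2-SVP.

I take the shifts ahead of the barriers, beginning with the level that keeps the basis set of the geometry. In the calculation, going from B3LYP-D3(BJ)/def2-SVP to B3LYP/def2-SVP//B3LYP-D3(BJ)/def2-SVP, in electronic energy in the gas phase, raises the barrier, counted from the separated molecules, by 6.5 kcal/mol.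

Next are the two levels that share the other basis set. For the first of these, going from B3LYP-D3(BJ)/def2-SVP to M06-2X/def2-TZVP//B3LYP-D3(BJ)/def2-SVP, in electronic energy in the gas phase, raises the barrier, counted from the separated molecules, by 6.9 kcal/mol.

And for the second, going from B3LYP-D3(BJ)/def2-SVP to ωB97M-V/def2-TZVP//B3LYP-D3(BJ)/def2-SVP, in electronic energy in the gas phase, raises the barrier, counted from the separated molecules, by 4.4 kcal/mol.

Now the barriers themselves, with the geometry's own level at the head and the others in the same order.

Keeping the structures of the saddle point and of the minima on both sides as B3LYP-D3(BJ)/def2-SVP gave them, the barrier in electronic energy above the separated molecules in the gas phase is 70.1 kcal/mol at B3LYP-D3(BJ)/def2-SVP, 76.6 kcal/mol at B3LYP/def2-SVP, 77.0 kcal/mol at M06-2X/def2-TZVP and 74.5 kcal/mol at ωB97M-V/def2-TZVP.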